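Look at what sits on the reacting atoms in the drawing: `c1cc([C:5]([CH:7]=[C:2]=[O:1])=[O:3])co1.[CH:4]#[CH:9]>>c1cc(-[c:5]2[cH:7][c:2](=[O:1])[cH:9][cH:4][o:3]2)co1`. C5 carries the furan ring and the carbonyl oxygen O3. Its other neighbour, C7, has one hydrogen and is bonded to C2, the ketene carbon that bears O1. On the other partner, C4 and C9 carry one hydrogen each and nothing else. Which bonds must form? There are two, O3-C4 and C2-C9. The product holds a six-membered ring.

The step drawn here, read from left to right, is a [4+2] cycloaddition of an alpha-oxoketene with an alkyne to a 4H-pyran-4-one.

How high should the climb be? The forecaster reasoned that acetylene carries no donor to feed the electrophilic ketene carbon. It concluded that acetylene would be a poor partner. A barrier above that of a donor-bearing partner should follow. The forecaster judged that the furan ring on C5 would bring no help. And how much energy should come out? The forecaster expected an alkyne to release more energy than an alkene, and it expected the loss of the ketene to add to that.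

Now to the calculation. For everything that comes next, the level is ωB97M-V/def2-TZVP//B3LYP-D3(BJ)/def2-SVP in the gas phase and the energies are given in electronic energy, unless something else is named; a barrier is counted from the separated molecules. The calculation finds a 22.6 kcal/mol barrier in electronic energy above the separated molecules at ωB97M-V/def2-TZVP//B3LYP-D3(BJ)/def2-SVP in the gas phase. On the height of this climb, the blind forecast of 27.0 kcal/mol for the barrier in electronic energy above the separated molecules at ωB97M-V/def2-TZVP//B3LYP-D3(BJ)/def2-SVP in the gas phase came out 4.4 kcal/mol too high.

What happens when you change the kind of energy? Next on the ladder is a 23.8 kcal/mol barrier in electronic energy with zero-point energy above the separated molecules at ωB97M-V/def2-TZVP//B3LYP-D3(BJ)/def2-SVP in the gas phase. Enthalpy comes as a 22.9 kcal/mol barrier in enthalpy above the separated molecules at ωB97M-V/def2-TZVP//B3LYP-D3(BJ)/def2-SVP in the gas phase. Then you reach a 34.0 kcal/mol barrier in free energy (harmonic, 1 atm) above the separated molecules at ωB97M-V/def2-TZVP//B3LYP-D3(BJ)/def2-SVP in the gas phase. The treatment of the low modes brings a 34.2 kcal/mol barrier in free energy (low modes after Grimme, 1 atm) above the separated molecules at ωB97M-V/def2-TZVP//B3LYP-D3(BJ)/def2-SVP in the gas phase.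

A standard state says at which pressure or concentration a free energy is counted, and for dissolved species the reference is a fixed concentration of each species. On that footing you read a 32.1 kcal/mol barrier in free energy (harmonic, 1 M) above the separated molecules at ωB97M-V/def2-TZVP//B3LYP-D3(BJ)/def2-SVP in the gas phase. With both changes in place you have a 32.3 kcal/mol barrier in free energy (low modes after Grimme, 1 M) above the separated molecules at ωB97M-V/def2-TZVP//B3LYP-D3(BJ)/def2-SVP in the gas phase.

From where do you count? A second count gives a 25.9 kcal/mol barrier in electronic energy above the complex of the two partners at ωB97M-V/def2-TZVP//B3LYP-D3(BJ)/def2-SVP in the gas phase. The same saddle point also stands at a 29.4 kcal/mol barrier in free energy (harmonic, 1 M) above the complex of the two partners at ωB97M-V/def2-TZVP//B3LYP-D3(BJ)/def2-SVP in the gas phase. Counted from the complex of the two partners the barrier in electronic energy at B3LYP-D3(BJ)/def2-SVP in the gas phase is 5.6 kcal/mol higher than counted from the separated molecules. Keep basis-set superposition in mind: with a double-zeta basis, partners that sit close use each other's basis functions, so the complex and the saddle point both come out a few kcal/mol too low relative to the separated molecules.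

Where does the step lead? The two sides have a -57.4 kcal/mol reaction energy in electronic energy between the separate, relaxed molecules of the two sides at ωB97M-V/def2-TZVP//B3LYP-D3(BJ)/def2-SVP in the gas phase. The blind forecast of -60.0 kcal/mol for the reaction energy in electronic energy between the separate, relaxed molecules of the two sides at ωB97M-V/def2-TZVP//B3LYP-D3(BJ)/def2-SVP in the gas phase came out 2.6 kcal/mol too low. The path has a -54.2 kcal/mol reaction energy in electronic energy between the minima at the two ends of the path at ωB97M-V/def2-TZVP//B3LYP-D3(BJ)/def2-SVP in the gas phase. The geometry method gives a -59.3 kcal/mol reaction energy in electronic energy between the minima at the two ends of the path at B3LYP-D3(BJ)/def2-SVP in the gas phase.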